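Both paths begin with the same two molecules, `COC(=O)[C:5](C)=[N+:7]=[N-:6]` and `COC(=O)OC[C:1]#[CH:4]`. On one side, C5 carries a methyl group and an ester group and is bound to N7, and N7 is bound to the terminal nitrogen N6. On the other side, a triple bond joins C1 to C4; C4 carries a hydrogen, and C1 carries the methylene group of the carbonate side chain. Each path joins C5 and N6 to the two carbons of that triple bond. A ring of five atoms closes, built from C1, C4, C5, N6 and N7. In either product C5-N7 drops to a single bond, and C1-C4, drawn triple at the start, is drawn double in the ring.

Where, then, do the paths part? They part on a single matter: which carbon of the triple bond goes to C5, and which to N6. The substituted carbon at carbon path is drawn `COC(=O)[C:5](C)=[N+:7]=[N-:6].COC(=O)OC[C:1]#[CH:4]>>COC(=O)OC[C:1]1=[CH:4][N:6]=[N:7][C@@:5]1(C)C(=O)OC`. Here C5-C1 and N6-C4 form, and the carbon with the side chain is bound to C5 in the ring. The substituted carbon at nitrogen path is drawn `COC(=O)[C:5](C)=[N+:7]=[N-:6].COC(=O)OC[C:1]#[CH:4]>>COC(=O)OC[C:1]1=[CH:4][C@@:5](C)(C(=O)OC)[N:7]=[N:6]1`. Here C5-C4 and N6-C1 form, and the carbon with the side chain is bound to N6. Two questions stay open. How high is each barrier from the common zero? And how do the two new bonds of each path stand at the saddle point?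

What shape do the reacting atoms take there? On both paths they form a ring of five atoms, and both transition states are s-trans: the carbonyl group on C5 that takes no part in the reaction has its oxygen on the side of its bond to C5 away from the double bond C5-N7.

How high do these saddle points stand? Unless something else is named, an energy here is an electronic energy at ωB97M-V/def2-TZVP on geometries from B3LYP-D3(BJ)/def2-SVP in the gas phase and a barrier is counted from the separated molecules. In the calculation, the barrier in electronic energy above the separated molecules at ωB97M-V/def2-TZVP//B3LYP-D3(BJ)/def2-SVP in the gas phase on the substituted carbon at carbon path, 14.6 kcal/mol, and that on the substituted carbon at nitrogen path, 15.5 kcal/mol, are about the same.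

Does that separate the two paths? Set side by side, the barrier in electronic energy above the separated molecules at ωB97M-V/def2-TZVP//B3LYP-D3(BJ)/def2-SVP in the gas phase of the substituted carbon at nitrogen path and that of the substituted carbon at carbon path lie 0.9 kcal/mol apart, which counts as about the same. For these two routes, the substituted carbon at carbon path and the substituted carbon at nitrogen path lie too close to name a winner.

How far has each path come at its saddle point? By bond order is meant the Wiberg bond order in the IAO basis, by charge the IAO charge, at B3LYP-D3(BJ)/def2-SVP. For the place along the path, the transition state is early in both paths. On the progress of the reacting atoms, the two paths are about the same in the mean share of their change in bond order that the two forming bonds have made, the charge on C5 and the charge on N6, all at the transition state.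

Do the two forming bonds of each path keep pace with each other? The synchronicity at the transition state of the substituted carbon at nitrogen path, 0.89, is smaller than that at the transition state of the substituted carbon at carbon path, 0.99. Taking the bonds by name, at the transition state of the substituted carbon at carbon path, N6-C4 and C5-C1 are about equally far along.

What do the two carbons of the former triple bond carry at the saddle points? The calculation assigns a charge of -0.08 e on C1 at the transition state of the substituted carbon at carbon path and a charge of -0.22 e on C4. Beside them stand a charge of -0.07 e on C1 at the transition state of the substituted carbon at nitrogen path and a charge of -0.22 e on C4.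

And the two rings at the end of the paths? They are isomers, with the side chain on different ring positions. The reaction energy in electronic energy between the separate, relaxed molecules of the two sides at ωB97M-V/def2-TZVP//B3LYP-D3(BJ)/def2-SVP in the gas phase on the substituted carbon at carbon path, -53.6 kcal/mol, is lower than that on the substituted carbon at nitrogen path, -51.7 kcal/mol.

What do the barriers look like with the method that supplied the geometries? The barrier in electronic energy above the separated molecules at B3LYP-D3(BJ)/def2-SVP in the gas phase on the substituted carbon at nitrogen path, 11.1 kcal/mol, is higher than that on the substituted carbon at carbon path, 9.3 kcal/mol.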